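The forecaster had the two drawn structures, the list of bonds that change, the method and the medium. It had no energy, no geometry and no bond order from any calculation.

The starting material is `O[c:6]1[cH:4]o[nH:5][c:2]1=[O:9]`, a five-membered ring. In it the carbonyl carbon C2 is bonded to the ring nitrogen N5 and to C6, the carbon that carries the hydroxyl group. C6 is bonded on to C4, C4 to the ring oxygen, and the ring oxygen back to N5. The product is `O[C:6]([C@H:4]1O[NH:5]1)=[C:2]=[O:9]`. Going from one drawing to the other, N5-C2 breaks and N5-C4 forms. The nitrogen keeps its bond to the ring oxygen, and that oxygen keeps its bond to C4, so a three-membered ring of C4, oxygen and N5 closes. What is left of the old ring hangs off C4 as a chain, with C6 now drawn doubly bonded to C2 and C2 still doubly bonded to O9. The four atoms N5, C2, C6 and C4 make up the reacting ring at the saddle point.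

The forecaster reasoned that the nitrogen moves from C2 to C4 across their shared neighbour C6. It thought that the starting ring benefits from the nitrogen lone pair spreading into the carbonyl group. The forecaster argued that the product gives this up for a small ring with two heteroatoms and a cumulated chain. A costly step was therefore expected, and a tall barrier was expected with it. The forecaster held that the nitrogen would have an awkward swing across the ring toward C4. The hydroxyl group on C6 was expected to give only marginal help. For the geometry, the forecaster reasoned that the saddle point of such a step should look like the product. The old bond from nitrogen to C2 was expected to be largely gone there. The new bond to C4 was expected to be mostly made, somewhat above its final length.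

Now to the saddle point itself. The calculation gives N5-C4 at 1.88 Å and N5-C2 at 2.48 Å at the transition state. For reference, the old bond starts as N5-C2 at 1.40 Å at the reactant end of the path, and the new one ends as N5-C4 at 1.43 Å at the product end of the path. A word on definitions comes next: bond orders are Wiberg bond orders in the IAO basis and charges are IAO charges, at B3LYP-D3(BJ)/def2-SVP. By that yardstick, N5-C2 has made 87% of its change in bond order at the transition state, while N5-C4 has made 50% of its change in bond order. The calculation also finds that along the path the bonds change in one stage. The nitrogen changes its charge on the way: the calculation gives N5 with a charge of -0.17 e at the reactant end of the path and then N5 with a charge of -0.36 e at the transition state.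

How high is the climb? For all that follows, energies are given in electronic energy at ωB97M-V/def2-TZVP//B3LYP-D3(BJ)/def2-SVP in the gas phase, unless something else is named, and a barrier is counted from the minimum at the reactant end of the path. The calculation gives a barrier of 86.7 kcal/mol in electronic energy above the minimum at the reactant end of the path at ωB97M-V/def2-TZVP//B3LYP-D3(BJ)/def2-SVP in the gas phase. For the step as a whole it gives a reaction energy of 46.1 kcal/mol in electronic energy between the minima at the two ends of the path at ωB97M-V/def2-TZVP//B3LYP-D3(BJ)/def2-SVP in the gas phase.

That leaves the guesses, taken one at a time. On the height: the blind forecast of 57.0 kcal/mol for the barrier in electronic energy above the minimum at the reactant end of the path at ωB97M-V/def2-TZVP//B3LYP-D3(BJ)/def2-SVP in the gas phase came out 29.7 kcal/mol too low. On the new bond: the blind forecast of 1.80 Å for N5-C4 at the transition state came out 0.08 Å too short, which counts as a hit. On the old bond: the forecast of 2.10 Å for N5-C2 came out 0.38 Å too short. On the place of the saddle point along the path: the blind forecast that the transition state would be late holds: this is a late transition state.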